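`N[C:2]1=[CH:6][NH:7]C[C:1]1=O`

Student: If a paper quotes a barrier for this ring cleavage, how much does the number depend on the level that produced it?

Tutor: Let us begin with the bonds. N7-C1 forms. C1-C2 breaks, and N7-C6 breaks as well. C2-C6, drawn as a double bond in the starting ring, rises to a triple bond in the product. You can read all of this from the labelled reaction `N[C:2]1=[CH:6][NH:7]C[C:1]1=O>>O=[C:1]1C[NH:7]1.N[C:2]#[CH:6]`.

The reactant `N[C:2]1=[CH:6][NH:7]C[C:1]1=O` is a ring of five atoms. C1 is the carbonyl carbon, C2 carries the amino group, C6 is the ring carbon next to it, and N7 is the ring nitrogen. An unlabelled methylene group joins N7 to C1. When N7 lets go of C6 and takes hold of C1, that methylene group, N7 and C1 close a ring of three atoms, `O=[C:1]1C[NH:7]1`. The C2 and C6 pair leaves with the amino group as `[CH:6]#[C:2]N`. At the saddle point the reacting atoms C1, C2, C6 and N7 form a ring of four atoms.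

The saddle point and the minima on both sides of it were optimised at B3LYP-D3(BJ)/def2-SVP. Every other level is a single point on those geometries. Two questions are open. How high is the climb at the geometry's own level? And how does the number move when the dispersion term is taken away, or when the level is changed altogether?

Before any energy we need a convention: energies are given in electronic energy at B3LYP-D3(BJ)/def2-SVP in the gas phase, unless something else is named, and a barrier is counted from the minimum at the reactant end of the path. For the climb itself, the calculation gives a barrier of 116.6 kcal/mol in electronic energy above the minimum at the reactant end of the path at B3LYP-D3(BJ)/def2-SVP in the gas phase. For the way across to the two fragments it gives a 76.9 kcal/mol reaction energy in electronic energy between the minima at the two ends of the path at B3LYP-D3(BJ)/def2-SVP in the gas phase.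

Now keep the basis set and remove the dispersion term. The calculation then gives a barrier of 116.4 kcal/mol in electronic energy above the minimum at the reactant end of the path at B3LYP/def2-SVP//B3LYP-D3(BJ)/def2-SVP in the gas phase, and alongside it a 74.6 kcal/mol reaction energy in electronic energy between the minima at the two ends of the path at B3LYP/def2-SVP//B3LYP-D3(BJ)/def2-SVP in the gas phase. As for the size of that effect, at B3LYP-D3(BJ)/def2-SVP, in electronic energy, the D3(BJ) dispersion term moves the barrier, counted from the minimum at the reactant end of the path, by 0.2 kcal/mol, which counts as about the same.

Then comes the remaining level. Here the calculation gives a barrier of 115.8 kcal/mol in electronic energy above the minimum at the reactant end of the path at ωB97M-V/def2-TZVP//B3LYP-D3(BJ)/def2-SVP in the gas phase. The fragments come out with a 73.5 kcal/mol reaction energy in electronic energy between the minima at the two ends of the path at ωB97M-V/def2-TZVP//B3LYP-D3(BJ)/def2-SVP in the gas phase. Set against the geometry's own level, in electronic energy in the gas phase, the change from B3LYP-D3(BJ)/def2-SVP to ωB97M-V/def2-TZVP//B3LYP-D3(BJ)/def2-SVP moves the barrier, counted from the minimum at the reactant end of the path, by 0.9 kcal/mol, which counts as about the same.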